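`C[C:1](=[O:7])/[CH:3]=[CH:8]\[O:5][C:2](=O)c1ccc([N+](=O)[O-])cc1>>C/[C:1]([O:7][C:2](=O)c1ccc([N+](=O)[O-])cc1)=[CH:3]/[CH:8]=[O:5]`

`CC(=O)c1ccc([C:2](=O)[O:5]/[CH:8]=[CH:3]\[C:1](C)=[O:7])cc1>>CC(=O)c1ccc([C:2](=O)[O:7]/[C:1](C)=[CH:3]\[CH:8]=[O:5])cc1`

The pair shown is made of two reactions of a single class: each time, from left to right as drawn, a 1,5-shift of an acyl group between the two oxygens of an enol ester of a 1,3-dicarbonyl compound.

One group separates the two structures: the 4-nitrophenyl member has a 4-nitrophenyl group on C2, and the 4-acetylphenyl member has a 4-acetylphenyl group there. On the left-hand side of each reaction stands an enol ester. The ketone carbon C1 bears a methyl group and the oxygen O7, a chain of C3 and C8 links C1 to the ester oxygen O5, and O5 carries the acyl carbon C2. On the right-hand side stands an enol ester of the other oxygen: O7 carries C2, and the chain ends at C8 as an aldehyde with O5 as its oxygen. The same bonds change in both members. The bond O7-C2 forms and the bond O5-C2 breaks. C1-C3 rises to a double bond and C8-O5 rises to a double bond, while O7-C1 drops to a single bond and C3-C8 drops to a single bond. The changed group has the same place on both sides of both reactions. Its ring is bonded directly to C2, an atom whose bonds change. The nitro group of the 4-nitrophenyl member and the ring acetyl group of the 4-acetylphenyl member stand further off, on the ring carbon opposite the one bonded to C2.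

A difference of 1.0 kcal/mol or less is too close to call; above that, the lower reaction energy is the more negative or less positive one; either member's reaction energy is a difference between the reactant and the product, each at its lowest located minimum: right-hand side less left-hand side; the four reaction energies are electronic energies, computed at B3LYP-D3(BJ)/def2-SVP; the structures of reactants and products were optimised once, in the gas phase, and both media use them.

Taken in the gas phase, the reaction energy is 3.7 kcal/mol in the 4-nitrophenyl member's case and 3.5 kcal/mol in the 4-acetylphenyl member's; neither is named as the lower, since 0.2 kcal/mol is too close to call.

The 4-nitrophenyl member's reaction energy in a conductor-like polarizable continuum model of acetonitrile amounts to 3.1 kcal/mol, the 4-acetylphenyl member's to 4.2 kcal/mol, so that the 4-nitrophenyl member lies 1.1 kcal/mol lower.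

Subtracting the 4-nitrophenyl member's reaction energy from the 4-acetylphenyl member's gives the energy of a formal exchange: the 4-acetylphenyl member's reaction forwards, the 4-nitrophenyl member's backwards.

From the gas phase to the conductor-like model of acetonitrile, -0.6 kcal/mol is the shift of the 4-nitrophenyl member's reaction energy and +0.7 kcal/mol that of the 4-acetylphenyl member's; the difference was -0.2 kcal/mol and becomes +1.1 kcal/mol: a change of 1.3 kcal/mol.

For this class the count runs over 292 pairs, which draw on 222 reactions: a reaction energy shifts by 0.2 kcal/mol in the median, a difference by 0.3 kcal/mol (sizes only); eight in ten differences change by 0.9 kcal/mol at most; a lower member can be named in the gas phase in 76 pairs: in the conductor-like model of acetonitrile the same member is lower in 55, the other in none, and the call is too close in 21; this pair is one of the pairs counted for the class.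

On a further pair from this class, the difference in the gas phase is kept as the estimate in the conductor-like model of acetonitrile, with 0.9 kcal/mol either way covering eight cases out of ten; of the 76 ranked pairs the ranking survives in 55; in this class one reaction energy alone shifts no more than a difference changes: 0.2 kcal/mol against 0.3 kcal/mol in the median; the counts compare one setting with the other and give no verdict on the continuum model.

The rule, applied to this pair, misses by 1.3 kcal/mol, outside the 0.9 kcal/mol allowed; and a ranking is possible in the conductor-like model of acetonitrile (the 4-nitrophenyl member lower) but not in the gas phase.

How often such an estimate holds was counted on some computed cases of the class; for further cases it may hold less often.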